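Take this reaction with me: `[H]/[N:4]=[C:3](\C)N.C[NH:6][CH2:9]C>>C/[N:6]=[CH:9]/C.C[CH:3](N)[NH2:4]`. Two bonds have to form, C3-H9 and N4-H6, and two have to break, H9-C9 and H6-N6. What is really moving here? Two hydrogens change partners: H9 goes from C9 to C3, and H6 goes from N6 to N4. You can see what that does to the heavy atoms. C9-N6 rises to a double bond, and C3-N4 drops to a single bond. So `CCNC` gives up two hydrogens and `[H]/N=C(\C)N` takes them up.

Now count round the reacting atoms at the saddle point: C3, N4, H6, N6, C9, H9. They form a ring of six atoms. That saddle point and the minima on both sides were optimised at B3LYP-D3(BJ)/def2-SVP, in the gas phase. Every other level you meet today is a single point on those geometries.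

You have three questions to keep in mind. How high is the barrier where the geometries were found? What does each other level give on the same geometries? And how large is each shift?

One convention before any energy: unless something else is named, an energy here is an electronic energy at B3LYP-D3(BJ)/def2-SVP in the gas phase, and a barrier is counted from the separated molecules. Begin at the home level, then, where the calculation has a barrier of 36.0 kcal/mol in electronic energy above the separated molecules at B3LYP-D3(BJ)/def2-SVP in the gas phase. What about the two sides of the reaction? For those you get a reaction energy in electronic energy between the separate, relaxed molecules of the two sides at B3LYP-D3(BJ)/def2-SVP in the gas phase that comes to 10.0 kcal/mol.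

Now leave every geometry alone and take the single points, one level at a time. What does B3LYP/def2-SVP say? Its single points give a barrier of 43.1 kcal/mol in electronic energy above the separated molecules at B3LYP/def2-SVP//B3LYP-D3(BJ)/def2-SVP in the gas phase. For the two sides, the same single points give a reaction energy in electronic energy between the separate, relaxed molecules of the two sides at B3LYP/def2-SVP//B3LYP-D3(BJ)/def2-SVP in the gas phase that comes to 9.9 kcal/mol. How large is the shift? In electronic energy in the gas phase, the change from B3LYP-D3(BJ)/def2-SVP to B3LYP/def2-SVP//B3LYP-D3(BJ)/def2-SVP raises the barrier, counted from the separated molecules, by 7.1 kcal/mol.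

Now the remaining level, M06-2X/def2-TZVP, whose name differs in both functional and basis set. Its single points give a barrier of 45.6 kcal/mol in electronic energy above the separated molecules at M06-2X/def2-TZVP//B3LYP-D3(BJ)/def2-SVP in the gas phase. For the two sides you now read a reaction energy in electronic energy between the separate, relaxed molecules of the two sides at M06-2X/def2-TZVP//B3LYP-D3(BJ)/def2-SVP in the gas phase that comes to 9.0 kcal/mol. And the shift for this one? In electronic energy in the gas phase, the change from B3LYP-D3(BJ)/def2-SVP to M06-2X/def2-TZVP//B3LYP-D3(BJ)/def2-SVP raises the barrier, counted from the separated molecules, by 9.6 kcal/mol.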